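Straight off the drawing: `c1ccc([C:1]2=[CH:2][C@@H:9]3CC[C@H:4]2[C:3]3=[O:7])cc1>>[O+:7]#[C-:3].c1ccc([C:1]2=[CH:4]CC[CH:9]=[CH:2]2)cc1`. The phenyl group sits on C1, a double-bond carbon, and the other double-bond carbon, C2, bears one hydrogen. C1 is joined to C4 and C2 to C9, and C4 and C9 each bear one hydrogen. Both of them are joined to C3, the ketone carbon, which is double-bonded to O7. Two methylene groups link C4 and C9 the other way round, which gives a six-membered ring of C1, C2, C9, the two methylene carbons and C4, with C3 as a one-atom link between C4 and C9. That makes the starting molecule a ketone with a ring double bond, and the phenyl group is the only substituent on the atoms that react. Now the event itself: two bonds break, C9-C3 and C4-C3, and C3 leaves with O7 as carbon monoxide. In the ring, C9-C2 rises to a double bond, C1-C4 rises to a double bond and C2-C1 drops to a single bond; in the departing carbon monoxide, C3-O7 rises to a triple bond. The new ring compound is a diene, and C3 now bears O7 alone.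

A card (a summary in numbers, counted over reactions of one class) of this reaction's class rests on 53 reactions that we have computed ourselves; each is, as drawn, a cheletropic loss of carbon monoxide from a cyclic ketone to a diene; these reactions all start from a norborn-2-en-7-one with hydrogen or a methoxy, methoxycarbonyl, methyl, phenyl or trifluoromethyl group on a double-bond carbon of the ring; they have 14 to 20 non-hydrogen atoms in all. Among the card's reactions the group on the other double-bond carbon changes. Energies are electronic energies at ωB97M-V/def2-TZVP//B3LYP-D3(BJ)/def2-SVP in the gas phase; a barrier counts from the minimum at the reactant end of the path. The card's median barrier is 37.9 kcal/mol, and eight of ten of its barriers lie between 36.0 kcal/mol and 39.9 kcal/mol. The card checks itself: one member is left out and estimated by the median of the rest, and so each in turn; the mean miss is 1.2 kcal/mol, and 81% of the members are met within two kcal/mol. Without this reaction in the count the card's median, its estimate, is 37.9 kcal/mol. This reaction's own calculation finds a barrier of 38.1 kcal/mol. Against the card's middle eight tenths this barrier lies inside the span. The estimate stands 0.2 kcal/mol too low, which is smaller than the 1.2 kcal/mol that the card errs by on the mean. For the two breaking bonds the card keeps two counts: one of the shorter and one of the longer in each reaction; at the saddle point, the card has the shorter breaking bond (C4-C3 here) between 2.03 Å and 2.10 Å in eight of ten reactions and estimates 2.07 Å; calculated: 2.03 Å; the card has the longer breaking bond (C9-C3 here) between 2.11 Å and 2.23 Å in eight of ten reactions and estimates 2.14 Å; calculated: 2.18 Å.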